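Which bonds have to be made and broken, named by their atom labels, when `C[C:9]1(C)[C:4](=O)[O:8][C@H:7]1C1OCCO1>>C[C:9](C)=[C:4]=O.C1COC([CH:7]=[O:8])O1` is read from left to right, and what is each molecule on the two sides?

The step drawn here, read from left to right, is a [2+2] cycloreversion of a beta-lactone to a ketene and a carbonyl compound.

The reactant `C[C:9]1(C)[C:4](=O)[O:8][C@H:7]1C1OCCO1` is a four-membered lactone ring carrying a second, five-membered ring with two oxygen atoms, a cyclic acetal. The lactone ring runs C9, C4, O8, C7. Two of its bonds break: C9-C7, between two ring carbons, and O8-C4, the ester single bond from the ring oxygen to the carbonyl carbon. On the product side stand two molecules. One is the ketene `C[C:9](C)=[C:4]=O`, dimethylketene, which holds C9 and C4. The other is the aldehyde `[O:8]=[CH:7]C1OCCO1`, which holds C7 and O8 and bears the acetal ring. C9-C4, a single bond in the lactone, rises to a double bond, and C4 ends up as the ketene carbon with double bonds to C9 and to its oxygen. C7-O8, also a single bond in the lactone, rises to a double bond, the carbonyl group of the aldehyde. C7 is the one stereocentre drawn in the reactant, and in the aldehyde it is the carbonyl carbon, bearing its hydrogen and the acetal ring. C9 bears two methyl groups on both sides of the reaction.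

In this class one molecule becomes two; a single level serves throughout, B3LYP-D3(BJ)/def2-SVP in the gas phase, for geometries and harmonic frequencies too; both reaction energies are differences between the separate, relaxed molecules of the two sides, product side less reactant side. For this step the calculation gives a reaction energy of 40.3 kcal/mol in electronic energy and of 35.5 kcal/mol with zero-point energy: its correction is -4.8 kcal/mol. Every vibration keeps some energy even at absolute zero, its zero-point energy; two molecules made from one have fewer vibrations together than the one had. Over 8,144 computed steps of every class in which one molecule becomes two (up to 24 non-hydrogen atoms), the median correction is -3.8 kcal/mol, four in five from -5.0 kcal/mol to -2.4 kcal/mol; a step of an unknown class can go by this: take 3.8 kcal/mol off its electronic reaction energy, give or take 1.4 kcal/mol. Within the class, over 167 counted steps, the correction has its median at -5.1 kcal/mol; -5.8 kcal/mol to -4.6 kcal/mol holds four of five; this step lies inside that range. The reaction energy with zero-point energy of a further step of this class is estimated by its electronic reaction energy less 5.1 kcal/mol, the margin being 0.7 kcal/mol (how far that range reaches from its median); neither margin says how accurate a reaction energy is at this level: each measures the spread of the correction. On this step, by the count of molecules alone, 40.3 kcal/mol less 3.8 kcal/mol gives 36.5 kcal/mol, 1.0 kcal/mol from the computed 35.5 kcal/mol: inside the count's margin of 1.4 kcal/mol. By the class's rule the estimate is 40.3 kcal/mol less 5.1 kcal/mol, or 35.2 kcal/mol: a gap of 0.3 kcal/mol to the computed 35.5 kcal/mol, inside that rule's margin of 0.7 kcal/mol; on this step the class's rule is the closer of the two.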